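On the four-membered carbon ring of `C[N+:6](C)([O-:7])[C@H:9]1CC[CH2:2]1`, C9 carries a dimethylamine oxide group through N6, and the neighbouring ring carbon C2 carries the named hydrogen H2. N6 bears a formal positive charge and its oxygen, O7, a formal negative charge. The step as drawn is `C[N+:6](C)([O-:7])[C@H:9]1CC[CH2:2]1>>C[N:6](C)[OH:7].C1C[CH:2]=[CH:9]1`. As drawn, from left to right, this step is a Cope elimination. The product side has two neutral molecules. One is dimethylhydroxylamine, `C[N:6](C)[OH:7]`, with N6 and O7 free of formal charge. The other is cyclobutene, `[CH:2]1=[CH:9]CC1`, with its double bond between C2 and C9. H2-O7 forms, and H2-C2 breaks. C9-N6 breaks as well, and this parts the nitrogen group from the ring. C2-C9, a single bond in the reactant, rises to a double bond. The hydrogen and the nitrogen group come from neighbouring ring carbons, and both end up in the same product molecule. The class is one in which one molecule becomes two; for both reaction energies the reactant side's energy is taken off the product side's: a difference between the separate, relaxed molecules of the two sides; energies, geometries and harmonic frequencies alike come from B3LYP-D3(BJ)/def2-SVP, gas phase. A correction of -4.1 kcal/mol leads from this step's reaction energy of 15.5 kcal/mol in electronic energy to 11.4 kcal/mol with zero-point energy. Every vibration keeps some energy even at absolute zero, its zero-point energy; two molecules made from one have fewer vibrations together than the one had. Leaving the class aside and counting all 8,144 computed steps in which one molecule becomes two, none larger than 24 non-hydrogen atoms, the median of the corrections is -3.8 kcal/mol and four in five fall between -5.0 kcal/mol and -2.4 kcal/mol; for a step whose class is not counted, that gives: electronic reaction energy less 3.8 kcal/mol, margin 1.4 kcal/mol. -4.0 kcal/mol is the median correction of 66 counted steps of this one class; four in five of them lie from -4.3 kcal/mol to -3.6 kcal/mol; the step told here stands inside that range. For a further step of the class: take 4.0 kcal/mol off its electronic reaction energy to obtain the one with zero-point energy; margin 0.4 kcal/mol, as far as that range reaches from the median; such a margin covers the correction alone and says nothing of how accurate either reaction energy is. On this step, by the count of molecules alone, 15.5 kcal/mol less 3.8 kcal/mol gives 11.7 kcal/mol, 0.3 kcal/mol from the computed 11.4 kcal/mol: inside the count's margin of 1.4 kcal/mol. The class's rule, worked likewise: 15.5 kcal/mol less 4.0 kcal/mol gives 11.5 kcal/mol, 0.1 kcal/mol from the computed 11.4 kcal/mol, inside the class's margin of 0.4 kcal/mol; of the two the class's rule lands nearer.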